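On seeing `C1COC([c:9]2[n:6][n:3][cH:2][n:11][n:4]2)O1.CO[C:7]#[CH:5]>>CO[C:7]1=[CH:5][C@@H:2]2[N:3]=[N:6][C@@:9]1(C1OCCO1)[N:4]=[N:11]2`, the forecaster reasoned that the six-membered ring would act as the electron-poor four-atom component and the alkyne as the electron-rich two-atom component. The step drawn here, read from left to right, is a Diels-Alder reaction of an azine with an alkyne. Partner A is `[cH:2]1[n:3][n:6][c:9](C2OCCO2)[n:4][n:11]1`, which bears C2, N3, N4, N6, C9 and N11, and partner B is `[CH:5]#[C:7]OC`, which bears C5 and C7.

As drawn, C2 carries a hydrogen, C9 carries the cyclic acetal group, C7 carries the methoxy group and C5 is the alkyne end with its hydrogen. Two carbon-carbon bonds form, C2-C5 and C9-C7, and in the drawn product N3-N6 and N11-N4 each rise to a double bond, while C5-C7 drops from a triple to a double bond.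

Which of the two new bonds would lead? The forecaster reasoned that the methoxy group on C7 would make C5 the nucleophilic end of the alkyne. C2 should be the more open and more electrophilic ring carbon, since it bears only hydrogen. The forecaster judged that the acetal on C9 would add mainly hindrance. It expected C5 to pair strongly with C2, and it expected C9-C7 to lag considerably between the two substituted carbons. The forecaster pictured a markedly uneven saddle point and expected a definite length for each of the two contacts. Both forming bonds should still be long there, so the transition state should come early on the path. The forecaster judged the oxygen-bearing alkyne a favourable match for this ring, but it thought that alkynes would be intrinsically less reactive than the corresponding alkenes. It also reasoned that the acetal would hinder the lagging bond. The forecaster concluded with a figure for the barrier above the pre-reaction complex.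

What has to be settled before anything else? Whether one saddle point carries the step at all. The path has a single stage, and the saddle point shows a single imaginary frequency of 478i cm-1.

How far apart do the reacting carbons stand at that point? The optimised structure has C2-C5 measuring 2.00 Å at the transition state. The forecast of 2.15 Å for C2-C5 turned out 0.15 Å too long, which counts as a hit. The other forming bond appears with C9-C7 measuring 2.50 Å. The forecast of 2.55 Å for C9-C7 turned out 0.05 Å too long, which counts as a hit. What do these distances have to be measured against? The finished bonds come to C2-C5 measuring 1.49 Å at the product end of the path and C9-C7 measuring 1.50 Å.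

Lengths give the positions of atoms, so what of the bonding between them? For that question, the bond orders are of Wiberg's kind, in the IAO basis and the charges are IAO charges, at B3LYP-D3(BJ)/def2-SVP. The calculation has a C2-C5 bond order of 0.43 at the transition state and a C9-C7 bond order of 0.18. Inside the ring, the two bonds that end up double in the drawing show an N11-N4 bond order of 1.57 and an N3-N6 bond order of 1.56.

How far along the way are the new bonds, then? C2-C5 stands at 41% of its change in bond order, and C9-C7 stands at 18% of its change in bond order. On average the two forming bonds stand at 29% of their change in bond order. The blind forecast that the transition state would be early holds: the transition state is early.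

Does the motion across the saddle point divide in the same way? Of the stretching of the two forming bonds in the imaginary mode, C2-C5 makes up 72%.

Which way does charge travel between the two molecules? Partner B has given up 0.19 e of charge at the transition state. The frontier orbitals belong beside that figure: the gap from the HOMO of partner A to the LUMO of partner B at B3LYP-D3(BJ)/def2-SVP, 8.1 eV, is larger than the gap from the HOMO of partner B to the LUMO of partner A at B3LYP-D3(BJ)/def2-SVP, 3.4 eV.

Now the energies, and with them a convention: unless something else is named, barriers are counted from the complex of the two partners and given in electronic energy, in the gas phase, at ωB97M-V/def2-TZVP//B3LYP-D3(BJ)/def2-SVP. What does it cost to bend the two molecules into their saddle-point shapes? In the calculation, the electronic distortion energy of partner A at B3LYP-D3(BJ)/def2-SVP in the gas phase, 20.2 kcal/mol, is larger than that of partner B, 10.8 kcal/mol. Set against that cost stands an electronic interaction energy of -21.2 kcal/mol between the two distorted partners at the transition state at B3LYP-D3(BJ)/def2-SVP in the gas phase.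

Where does the path end? Its two minima are separated by a reaction energy of -39.8 kcal/mol in electronic energy between the minima at the two ends of the path at ωB97M-V/def2-TZVP//B3LYP-D3(BJ)/def2-SVP in the gas phase.

One question remains: how high is the climb, and how much does the answer depend on the functional? With the saddle point and the minima on both sides kept as optimised at B3LYP-D3(BJ)/def2-SVP, the barrier in electronic energy above the complex of the two partners in the gas phase comes to 18.7 kcal/mol at B3LYP-D3(BJ)/def2-SVP, 15.3 kcal/mol at PBE0-D3(BJ)/def2-SVP, 16.3 kcal/mol at PBE0-D3(BJ)/def2-TZVP, 21.9 kcal/mol at ωB97X-D/def2-SVP and 22.3 kcal/mol at ωB97M-V/def2-TZVP. The blind forecast of 14.0 kcal/mol for the barrier in electronic energy above the complex of the two partners at ωB97M-V/def2-TZVP//B3LYP-D3(BJ)/def2-SVP in the gas phase turned out 8.3 kcal/mol too low.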